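Hydrogen atoms and methyl groups are all that sit on or next to the reacting atoms of `[CH:6]#[N+:2][NH-:3].C[C:8](C)=[CH2:9]>>C[C:8]1(C)[CH:6]=[N:2][NH:3][CH2:9]1`. The step drawn here, read from left to right, is a 1,3-dipolar cycloaddition of a nitrile imine to an alkene.

What does the nitrile imine `[CH:6]#[N+:2][NH-:3]` bring? Its three heavy atoms form an open chain. C6 is a carbon end that bears one hydrogen and is joined to N2 by a triple bond. N2 carries the formal positive charge and no hydrogen, and a single bond ties it to N3. N3 closes the chain, with the formal negative charge and one hydrogen.

What does the alkene `[CH2:9]=[C:8](C)C` bring? C8 and C9 share the double bond. C8 bears two methyl groups and no hydrogen, and C9 is a methylene end with two hydrogens.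

Which atoms pair up? The two ends of the chain each meet one carbon of the alkene: C6 meets C8, the carbon with the two methyl groups, and N3 meets C9, the methylene end. Two new bonds form, C6-C8 and N3-C9.

What becomes of the multiple bonds? C6-N2 drops to a double bond, and C8-C9 drops to a single bond. No bond breaks in this step.

Does N2 take a new partner? It does not. N2 stays bonded to C6 and N3, and it bears no hydrogen on either side of the arrow.

What shape do the reacting atoms take at the saddle point? C6, N2, N3, C9 and C8 form a ring of five atoms there.

What is new in the product `C[C:8]1(C)[CH:6]=[N:2][NH:3][CH2:9]1`? It is a ring of five atoms, free of formal charges. C8 now has four carbon neighbours, and N3 keeps its hydrogen and now bears C9.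

Counted from the separated molecules; in this class two molecules meet at the saddle point; all at B3LYP-D3(BJ)/def2-SVP, geometries and harmonic frequencies too, as ideal gases at 298.15 K and 1 atm each. A Gibbs free energy of activation adds to the electronic barrier the changes in zero-point energy, thermal enthalpy and, times minus the temperature, entropy. The barrier goes from 8.5 kcal/mol in electronic energy to 21.0 kcal/mol in free energy: by +12.5 kcal/mol. Two molecules become one unit at the saddle point, so free motion turns into vibration: the entropy term alone comes to +11.9 kcal/mol. 176 reactions of the class are counted: their median correction is +13.2 kcal/mol, and four of five run from +12.5 kcal/mol to +14.3 kcal/mol; here it lies at the lower end of that range. A margin of 1.1 kcal/mol around the electronic barrier plus 13.2 kcal/mol took in at least four in five of these reactions: keep it for a further reaction. Here: 8.5 kcal/mol plus 13.2 kcal/mol makes 21.7 kcal/mol, against 21.0 kcal/mol computed: 0.7 kcal/mol apart, inside the margin.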